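A: On first seeing `C[CH2:8][C@@H:5]1C[C-:2](O)[O+:9]=[N:1]1` and `C[CH2:8][C:2]1(O)C[CH:5]=[N:1][O:9]1`, the forecaster thought of an ethyl group wandering across a ring. The drawn reactant is a five-membered ring with a formal negative charge on C2, which bears the hydroxyl group, and a formal positive charge on O9. The drawn product has no formal charges.

B: Which bonds have to change?

A: C8-C5 breaks and C2-C8 forms, and in the drawing C5-N1 rises to a double bond while N1-O9 drops to a single bond. The ethyl carbon C8 moves from one ring carbon to another.

B: How did the forecaster get from there to a barrier?

A: The forecaster reasoned that a saturated alkyl group should migrate at a high intrinsic cost, since it was thought to have nothing with which to bridge the two carbons. It reasoned that this would push the barrier up. Against that, the forecaster argued that cancelling the separated charges should give a strong pull toward the product. It reasoned that the carbanion at C2 would be eager to bond, and that N1 would readily take up the new double bond. Weighing both, the forecaster expected a barrier of middling height for such a shift.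

B: And the place of the saddle point along the way?

A: The forecaster inferred that a step with so strong a pull should have an early transition state. It expected the breaking bond to be only moderately stretched, and it expected the forming bond to be still long.

B: Then to the calculation, geometry to begin with. What does the path look like?

A: In the calculation, the path runs in one stage, and the reacting atoms form a ring of four atoms at the saddle point. The bond that breaks starts with a C8-C5 distance of 1.55 Å at the reactant end of the path.

B: How long is it when the top is reached?

A: The optimised structure has a C8-C5 distance of 2.11 Å at the transition state. For this bond, the forecast of 1.97 Å for C8-C5 came out 0.14 Å too short, which counts as a hit.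

B: Now the other contact of C8.

A: There the saddle point shows a C2-C8 distance of 2.40 Å, on its way to a C2-C8 distance of 1.53 Å at the product end of the path. The blind forecast of 2.30 Å for C2-C8 at the transition state came out 0.10 Å too short, which counts as a hit.

B: What does the climb cost? State the convention before you answer.

A: The convention: unless something else is named, an energy here is an electronic energy at M06-2X/def2-TZVP on geometries from B3LYP-D3(BJ)/def2-SVP in the gas phase, and a barrier is counted from the minimum at the reactant end of the path. The computed climb is a barrier of 32.5 kcal/mol in electronic energy above the minimum at the reactant end of the path at M06-2X/def2-TZVP//B3LYP-D3(BJ)/def2-SVP in the gas phase. Regarding that height, the blind forecast of 27.0 kcal/mol for the barrier in electronic energy above the minimum at the reactant end of the path at M06-2X/def2-TZVP//B3LYP-D3(BJ)/def2-SVP in the gas phase came out 5.5 kcal/mol too low.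

B: And what lies on the other side?

A: The calculation yields a reaction energy in electronic energy between the minima at the two ends of the path at M06-2X/def2-TZVP//B3LYP-D3(BJ)/def2-SVP in the gas phase that comes to -51.5 kcal/mol.

B: Lengths alone do not say how far the bonds have come. What do the bond orders say?

A: A word on definitions: the charges are IAO charges and the bond orders are of Wiberg's kind, in the IAO basis, at B3LYP-D3(BJ)/def2-SVP. The migrating carbon keeps a bond order of 0.47 for C8-C5 at the transition state and has a bond order of 0.28 for C2-C8.

B: Expressed as progress?

A: C8-C5 stands at 52% of its change in bond order, and C2-C8 stands at 28% of its change in bond order. As a single figure, on average the two forming and breaking bonds stand at 40% of their change in bond order.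

B: Do the ring bonds take part?

A: The analysis assigns a bond order of 1.45 for C5-N1 and a bond order of 1.23 for C2-O9.

B: Does C8 carry charge while it is between the two carbons?

A: It has -0.24 e on C8 at the reactant end of the path and -0.35 e on C8 at the transition state.

B: That leaves the position of the saddle point on the path.

A: As to where it lies, the blind forecast that the transition state would be early does not hold: the transition state is central.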